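Start with what you can read off the drawing: `CO[c:1]1[cH:10][cH:6][cH:9]c(=O)[o:8]1.CS[C:4]#[CH:2]>>CO[C@:1]12[CH:10]=[CH:6][C@H:9](C(=O)[O:8]1)[C:4](SC)=[CH:2]2`. On the left, the ring has six atoms. C1 carries the methoxy group and is bonded to the ring oxygen O8. C9 stands next to the carbonyl carbon, with C6 on its other side. In the alkyne, C4 carries the methylthio group and C2 carries a hydrogen. Which bonds form? C9-C4 and C1-C2 form, and on the right C1 and C9 are joined through C2 and C4, with C4-C2 drawn as a double bond. As drawn, from left to right, this step is a Diels-Alder reaction of a 2-pyrone with an alkyne.

What should these structures lead you to expect? The forecaster reasoned that the ring oxygen and the methoxy group would push electron density through C1 and leave C1 with oxonium-like positive character. It reasoned that the methylthio group on C4 would push density onto C2. C2 should then reach for C1, so C1-C2 should run ahead of C9-C4 along the path. C9-C4 would close as the second bond within the same transition region, and the forecaster expected one concerted stage with no intermediate. The forecaster expected the ring to give up its delocalized character at a cost. It argued that an alkyne would be a weaker partner than an alkene, and that the push-pull pairing would lower the cost. The forecaster judged the barrier by weighing these two terms. The forecaster reasoned that the loss of delocalization would be paid early while the bonds would be only partly made at the saddle, so the transition state should sit centrally between the two ends.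

Now follow the path from the reactant end. Unless something else is named, an energy here is an electronic energy at B3LYP-D3(BJ)/def2-SVP in the gas phase, and a barrier is counted from the complex of the two partners. By bond order is meant the Wiberg bond order in the IAO basis, by charge the IAO charge. Watch C9-C4 and C1-C2: 3% into the stretch of the path in which the bonds change, the electronic energy at B3LYP-D3(BJ)/def2-SVP in the gas phase stands at 16.2 kcal/mol above the complex of the two partners; C9-C4 is 2.69 Å long (bond order 0.05), C1-C2 is 2.49 Å long (0.06).

Where does the transition state lie? The transition state lies at 40% of the stretch of the path in which the bonds change. The blind forecast that the transition state would be central does not hold: judged by how far the bond changes have come at the transition state, 34% on average (under 40% early, over 60% late), the transition state is early; the per cent of the stretch says where it lies on the way, which is another measure.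

How high is it? The calculation gives a barrier in electronic energy above the complex of the two partners at ωB97M-V/def2-TZVP//B3LYP-D3(BJ)/def2-SVP in the gas phase that comes to 28.7 kcal/mol. Beside it stands a barrier in electronic energy above the complex of the two partners at B3LYP-D3(BJ)/def2-SVP in the gas phase that comes to 27.1 kcal/mol. The blind forecast of 24.0 kcal/mol for the barrier in electronic energy above the complex of the two partners at B3LYP-D3(BJ)/def2-SVP in the gas phase lies 3.1 kcal/mol under the calculated value.

Do C9-C4 and C1-C2 change together or one after the other? The blind forecast that C1-C2 would change before C9-C4 along the path stays open: the calculation does not settle it. On the shape of the path, the forecast that the path would run in one stage holds: the path has a single stage.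

Return to C9-C4 and C1-C2: 99% into the stretch of the path in which the bonds change, the electronic energy at B3LYP-D3(BJ)/def2-SVP in the gas phase stands at 14.3 kcal/mol below the complex of the two partners; C9-C4 is 1.63 Å long (bond order 0.91), C1-C2 is 1.58 Å long (0.93). The point at 99% of that stretch is not the path's end: its energy stands 11.3 kcal/mol above the minimum at the product end of the path. The step has a reaction energy of -25.6 kcal/mol in electronic energy between the minima at the two ends of the path at B3LYP-D3(BJ)/def2-SVP in the gas phase.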